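Let us put on the board what the forecaster could see, and what not. It could see the two reactants, `C[N:8](C)[CH3:1]` and `N[CH:5](O)[OH:6]`, the three products, `N[C:5](O)=[O:6]`, `C[NH:8]C` and `[CH4:1]`, and which bonds change. It saw no number of the calculation.

We read the drawn structures ourselves. C1 is a methyl carbon on N8. C5 carries H5, an amino group and two hydroxyl groups, and one of these is O6 with H6. Between the reactants and the products, H5-C1 forms and H6-N8 forms. C5-H5 breaks, O6-H6 breaks and C1-N8 breaks. In the product O6 is drawn doubly bonded to C5. The reacting atoms C1, H5, C5, O6, H6 and N8 form a ring of six atoms at the transition state.

Now the reasoning from the structures alone. The forecaster pictured H5 leaving C5 as a hydride-like unit toward C1, while it pictured H6 going as a proton to N8. The forecaster reasoned that the amino and hydroxyl groups on C5 would ease the departure of H5. The forecaster argued that a saturated methyl carbon on nitrogen should be a poor acceptor for such a hydrogen, so it expected the barrier to sit above that of ordinary polar additions. The forecaster judged the step to be exothermic, so the transition state should not be late. It reasoned that the demanding transfer to C1 would keep the transition state from being early, and it guessed a central one. The forecaster expected H5-C1 to be stretched at that point and O6-H6 to be elongated, with the proton transfer expected to run somewhat ahead of the hydride transfer.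

We turn to the geometry at the saddle point. The calculation gives H5-C1 at 1.59 Å and H6-N8 at 1.05 Å and C5-H5 at 1.21 Å and O6-H6 at 1.66 Å and C1-N8 at 2.11 Å at the transition state. For what comes next we need a convention: the bond orders are of Wiberg's kind, in the IAO basis and the charges are IAO charges, at B3LYP-D3(BJ)/def2-SVP on the data set's geometries. On the two bonds to H5: H5-C1 has made 31% of its change in bond order at the transition state, and C5-H5 has made 33% of its change in bond order. On the two bonds to H6: O6-H6 has made 84% of its change in bond order, and H6-N8 has made 82% of its change in bond order. For the carbon-nitrogen bond, C1-N8 has made 58% of its change in bond order. Setting proton and hydride side by side, O6-H6 is further along than H5-C1 at the transition state. Over the whole ring, on average the several forming and breaking bonds stand at 58% of their change in bond order at the transition state. For the carbon-oxygen bond the calculation gives a C5-O6 bond order of 1.32. The charges it gives include 0.07 e on H5 and -0.32 e on C1.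

Now we need energies, and a word on how they are counted: barriers are counted from the separate reactants, each as the data set optimised it on its own; unless something else is named they are given in electronic energy, in the gas phase, at B3LYP-D3/TZVP. The RGD1 data set gives the energies, at B3LYP-D3/TZVP; ours, on the set's geometries, are the bond orders and charges, at B3LYP-D3(BJ)/def2-SVP; the set assigned the saddle point to this reaction with a trained classifier, and it reports no path followed from it at a DFT level. For the forward direction the calculation gives a barrier of 70.1 kcal/mol in electronic energy at B3LYP-D3/TZVP in the gas phase (above the separate reactants, each as the data set optimised it on its own). Between the two sides it gives a reaction energy in electronic energy at B3LYP-D3/TZVP in the gas phase (between the molecules of the two sides, each as the data set optimised it on its own) that comes to -16.9 kcal/mol. For the way back it gives a reverse barrier of 87.0 kcal/mol in electronic energy at B3LYP-D3/TZVP in the gas phase (above the separate products, each as the data set optimised it on its own).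

We go through the items one by one. On the barrier: the blind forecast of 58.0 kcal/mol for the barrier in electronic energy at B3LYP-D3/TZVP in the gas phase (above the separate reactants, each as the data set optimised it on its own) was 12.1 kcal/mol too low. On the position of the transition state: the blind forecast that the transition state would be central holds: this is a central transition state. On the forming bond to the methyl carbon: the blind forecast of 1.50 Å for H5-C1 at the transition state was 0.09 Å too short, which counts as a hit. On the breaking bond at oxygen: the forecast of 1.20 Å for O6-H6 was 0.46 Å too short.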